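`[RhH2+:6]<-1<-2(<-[P:3](c3ccccc3)(CC[P:4]2(c2ccccc2)c2ccccc2)c2ccccc2)(<-[OH:8]C)<-[CH:1]([C@@](CCCN/C(=[N:7]/[H])N)(N)C(=O)O)=[CH2:5]1`

I begin with the organic partner, an arginine with a vinyl group on its alpha carbon, held side-on on Rh6 through C1 and C5. That alpha carbon also bears the amine, the acid and the guanidine-bearing chain. Here is the step, for this vinyl arginine on rhodium: `[RhH2+:6]<-1<-2(<-[P:3](c3ccccc3)(CC[P:4]2(c2ccccc2)c2ccccc2)c2ccccc2)(<-[OH:8]C)<-[CH:1]([C@@](CCCN/C(=[N:7]/[H])N)(N)C(=O)O)=[CH2:5]1>>[RhH+:6]<-1(<-[OH:8]C)([C@H:1]([CH3:5])[C@](N)(CCCN/C(N)=[N:7]/[H])C(=O)O)<-[P:3](c2ccccc2)(c2ccccc2)CC[P:4]1(c1ccccc1)c1ccccc1`

What happens here is a hydride shift from a cationic rhodium dihydride to the end carbon of a bound alkene. I read the metal next. The ligands on Rh6 at the start include bis(diphenylphosphino)ethane and methanol. The ethane bridge joins P3 and P4, and each phosphorus carries a pair of phenyl groups. H6 and another hydrogen sit on Rh6 as well. The alkene starts lined up with the bond from Rh6 to H6, so no turn is in the barrier. Behind energies and geometries stands the neural network potential OrbMol v2. The complex bears a single positive charge overall, with no counterion. One arrangement of the ligands was computed. This is a single step of the cycle, from a complex treated as formed.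

A forecaster went first, with the drawing, the kind of step and a note on the starting form, and no number. It took the metal for an electron-poor, crowded centre where hydrides moved readily, and it judged that H6 had only to slide onto C5 through a four-centred arrangement, with little reorganisation, which pointed to a low barrier. It then noted that the metal ended on C1, next to the quaternary carbon, and that this hindered alkyl pressed against the phenyl groups, which was to raise the barrier a little and weaken the new metal-carbon bond. The hydride left behind was thought to help by loosening the bonds around it. It weighed a strong new carbon-hydrogen bond and a metal-carbon sigma bond against the lost side-on hold and metal-hydrogen bond. It also counted the cost of the crowded alkyl and of an open site on a five-coordinate product, held only by a weak agostic contact or by methanol, and it settled on moderate exothermicity. With an early-to-middle saddle point on a downhill path, it let Rh6-H6 stretch only modestly.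

Now the calculation. Where does H6 go? C5-H6 forms while Rh6-H6 and Rh6-C5 turn into an agostic contact. I follow the hydrogen on the metal first. Rh6-H6 is 1.56 Å before the step, 1.61 Å at the saddle and 1.87 Å after the step. On Rh6-H6 at the transition state the forecaster named 1.68 Å, which is 0.07 Å too long. Then I take the carbon frame. At the transition state Rh6-C5 measures 2.22 Å; it is 2.26 Å before the step and 2.33 Å after the step. C1-C5 stands at 1.42 Å in the transition structure, against 1.37 Å before the step and 1.50 Å after the step. After the step C5-H6 reads 1.17 Å. The saddle-point length of C5-H6 is left out, as the method fixes it less well. At the end H6 and C5 are held by Rh6 in an agostic contact, which the drawing does not show. I check how C1 and the phosphorus atoms respond. Rh6-C1 moves from 2.18 Å in the transition state to 2.08 Å after the step. Before the step Rh6-P3 is 2.42 Å, at the transition state 2.35 Å, after the step 2.24 Å. Rh6-P4 runs from 2.26 Å through 2.31 Å in the transition structure to 2.35 Å. At the saddle point the angle C1-Rh6-H6 comes to about 80°; it is about 100° before the step and 68° after the step. Another pair catches my eye: H8 sits on the methanol oxygen, and N7 belongs to the guanidine. The contact H8···N7 reads 1.9 Å in the transition state, against 2.0 Å before the step and 1.9 Å after the step.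

I turn to the energies. OrbMol v2 imitates ωB97M-V/def2-TZVPD, and a small network taught at this level on similar steps corrected the electronic energies. Electronic energies include no zero-point energy, and a hydrogen moves in this step. The scale is gas-phase electronic energy, from the starting form. The saddle point gives a barrier that comes to 4.4 kcal/mol. A single initial conformer stands behind the barrier. The guess of 7.0 kcal/mol for the barrier ended up 2.6 kcal/mol too high. The step ends 1.3 kcal/mol below its start and carries a return barrier of 5.7 kcal/mol. For the end minus the start the forecast came to -10.0 kcal/mol, 8.7 kcal/mol too low.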